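Which ring of atoms carries the bonds that change in `O=[C:2](O)[NH2:5].N[N:6]=[C:1]=O>>N[N:6]([C:1](=O)[NH2:5])[C:2](=O)O`? The bonds that change in this step: two carbon-nitrogen bonds form, a carbon-nitrogen bond breaks and a carbon-nitrogen double bond becomes a single bond; the members of its class, steps that start from two molecules, drawn from a public data set and recomputed here, share this pattern. Membership goes by the changing bonds and by which of them share an atom, not by what else the molecules bear; the largest member has 10 non-hydrogen atoms.

What are the two molecules? One is carbamic acid: C2 bears a carbonyl oxygen and a hydroxyl group and is bonded to N5, which carries two hydrogens. The other is amino isocyanate: N6 bears an amino group and is double-bonded to C1, and C1 is double-bonded to an oxygen.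

Does either molecule carry a formal charge? Neither does, as drawn.

Which atoms make up the ring? At the saddle point the reacting atoms form a ring of four atoms: N5, C1, N6 and C2. Each molecule brings one carbon-nitrogen bond to it: C2-N5 from the carbamic acid, N6-C1 from the isocyanate.

What becomes of those bonds? N5-C1 forms, C2-N6 forms, C2-N5 breaks and N6-C1 drops to a single bond.

What is new in the product? N6 now bears three neighbours: its amino group, C1 and C2. C1 holds its carbonyl oxygen, N5 and N6, and C2 holds its carbonyl oxygen, its hydroxyl group and N6.

In this class two molecules meet at the saddle point; level, geometries and harmonic frequencies: B3LYP-D3(BJ)/def2-SVP, gas phase; both barriers count from the separated molecules. The energy that vibrations keep at absolute zero, the zero-point energy, differs between starting point and saddle point: that difference is added to the electronic barrier. This step's barrier is 26.2 kcal/mol in electronic energy and 28.2 kcal/mol with zero-point energy: a correction of +2.0 kcal/mol. Four in five of 102 counted steps of the class show a correction from +0.1 kcal/mol to +1.9 kcal/mol, median +1.2 kcal/mol; this step's correction lies over that range. On a further step of the class add 1.2 kcal/mol to the electronic barrier and keep a margin of 1.1 kcal/mol: that held in at least four of five counted steps. Applied here the rule yields 27.4 kcal/mol, the calculation 28.2 kcal/mol; that leaves 0.8 kcal/mol, which is inside the margin; the margin is the greater distance from the median to an end of the range, so a step past the end nearer the median may still fall inside it.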